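`CC[C:3]#[N+:2][CH2-:8].COC[C:7]#[CH:6]`

Two bonds have to be made in this step, C3-C7 and C8-C6, and none has to be broken, as you can read off the reaction as drawn: `CC[C:3]#[N+:2][CH2-:8].COC[C:7]#[CH:6]>>CC[C:3]1=[N:2][CH2:8][CH:6]=[C:7]1COC`. The step drawn here, read from left to right, is a 1,3-dipolar cycloaddition of a nitrile ylide to an alkyne.

Take the left side of the reaction to begin with. In the ylide, N2 carries the formal positive charge and is triply bonded to C3, which holds the ethyl group. C8 is a methylene end with the formal negative charge, and it is bonded to N2. So you have a chain of three atoms, C3, N2 and C8, with a reacting carbon at each end. What does the alkyne offer? C6 is its terminal carbon, with one hydrogen, and C7 holds the methoxymethyl group.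

Now turn to the right side. It has a five-membered ring. Walk around that ring and you meet C3, N2, C8, C6 and C7, and then you are back at C3. Which end goes to which? C3 meets C7, the carbon with the methoxymethyl group, and C8 meets C6, the carbon with the hydrogen. C7-C6 is drawn triple on the left and double on the right, and N2 is doubly bonded to C3 in the ring.

Three questions are open: where the transition state lies, how high it stands, and what the energy does beyond it. You need two conventions for the answers. Note that what follows is electronic energy at B3LYP-D3(BJ)/def2-SVP in the gas phase, with each barrier counted from the complex of the two partners, wherever nothing else is named. Note also that charges are IAO charges and bond orders are Wiberg bond orders in the IAO basis. Along the path the bonds change in one stage.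

Where does the transition state lie? The transition state lies at 27% of the stretch of the path in which the bonds change. Is that early or late? Early or late is judged here by the bond orders: on average the two forming bonds have come 18% of their way at the transition state (early under 40%, late over 60%), which makes it early; the place on the way, in per cent of the stretch, is a second measure. And how high is it? In the calculation the climb comes to a 6.8 kcal/mol barrier above the complex of the two partners, in electronic energy at B3LYP-D3(BJ)/def2-SVP in the gas phase. Beside it stands an 8.5 kcal/mol barrier above the complex of the two partners, in electronic energy at ωB97M-V/def2-TZVP//B3LYP-D3(BJ)/def2-SVP in the gas phase.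

Now walk on along the path, and keep your eye on C3 with C7 and on C8 with C6. At 49% of the stretch of the path in which the bonds change, the electronic energy at B3LYP-D3(BJ)/def2-SVP in the gas phase is 2.5 kcal/mol below the complex of the two partners, with C3-C7 at 2.26 Å (bond order 0.47), C8-C6 at 2.12 Å (0.56). Stay with the same two pairs of atoms, C3 with C7 and C8 with C6. At 97% of that stretch the energy is -68.6 kcal/mol, with C3-C7 at 1.68 Å (bond order 0.96), C8-C6 at 1.53 Å (1.01). At 97% of that stretch the path is not yet at its end: the energy there lies 22.3 kcal/mol above the minimum at the product end of the path. The step as a whole comes out with a -90.9 kcal/mol reaction energy between the minima at the two ends of the path, in electronic energy at B3LYP-D3(BJ)/def2-SVP in the gas phase.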